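Look at the ring first. `O=[C:3]1[CH2:7]/[C:5](=C\c2ccoc2)[O:4]1` and `O=[C:3]1[CH2:7]/[C:5](=C\OC(F)(F)F)[O:4]1` are both four-membered lactones: C3 is the carbonyl carbon, O4 links C3 to C5, C7 is the ring methylene between C3 and C5, and C5 carries an exocyclic double bond. The one difference stands on the outer carbon of that double bond, one atom out from C5: a 3-furyl group in one member, a trifluoromethoxy group in the other. Neither group sits on an atom of the ring.

Here is the reaction as drawn for the 3-furyl member: `O=[C:3]1[CH2:7]/[C:5](=C\c2ccoc2)[O:4]1>>O=[C:3]=[O:4].C(c1ccoc1)=[C:5]=[CH2:7]`. The ring comes apart as C7-C3 breaks and O4-C5 breaks, in the same step. C3-O4 rises to a double bond in the carbon dioxide that leaves, and C7-C5 rises to a double bond in the allene product. The trifluoromethoxy member runs the same way to its own allene, `C=C=COC(F)(F)F`.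

The forecaster reasoned that O4-C5 would run ahead of C7-C3 and leave positive charge on C5. The forecaster expected that charge to be relayed through the exocyclic double bond to the carbon bearing the varied group. It reasoned that a 3-furyl group would donate into that electron-poor centre and would extend conjugation in the forming allene. The forecaster judged that a trifluoromethoxy group would be a poor donor and would give a developing positive charge little help. The forecaster concluded that the 3-furyl member would have the lower barrier, and it guessed the size of the gap as well.

What follows is electronic energy at ωB97M-V/def2-TZVP on geometries from B3LYP-D3(BJ)/def2-SVP in the gas phase wherever nothing else is named, with each barrier counted from the reactant at its lowest located minimum. On the pair of barriers, the blind forecast that the 3-furyl member would have the lower barrier holds: the barrier in electronic energy above the reactant at its lowest located minimum at ωB97M-V/def2-TZVP//B3LYP-D3(BJ)/def2-SVP in the gas phase for the 3-furyl member, 51.9 kcal/mol, is lower than that for the trifluoromethoxy member, 56.0 kcal/mol. Turning to the gap itself: the blind forecast of 3.0 kcal/mol for the gap by which the 3-furyl member would lie below the other, both barriers taken in electronic energy above the reactant at its lowest located minimum at ωB97M-V/def2-TZVP//B3LYP-D3(BJ)/def2-SVP in the gas phase, came out 1.1 kcal/mol too small, which counts as a hit. Going from the trifluoromethoxy group to the 3-furyl group, the barrier in electronic energy above the reactant at its lowest located minimum at ωB97M-V/def2-TZVP//B3LYP-D3(BJ)/def2-SVP in the gas phase of the 3-furyl member lies 4.1 kcal/mol below that of the trifluoromethoxy member.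

Then each transition state, one bond at a time. By bond order is meant the Wiberg bond order in the IAO basis, by charge the IAO charge, at B3LYP-D3(BJ)/def2-SVP. The varied group stands next to C5. The bond to ask about now is O4-C5. At the transition state of the 3-furyl member, O4-C5 is further along than C7-C3, and at the transition state of the trifluoromethoxy member, C7-C3 is less advanced than O4-C5. The two members are about the same in the share of its change in bond order that O4-C5 has made, the charge on C7 and the charge on C3, all at the transition state.

Next comes C7-C3, the ring bond to the carbonyl carbon. The share of its change in bond order that C7-C3 has made at the transition state of the 3-furyl member, 45%, is smaller than that at the transition state of the trifluoromethoxy member, 51%. As for where each saddle point sits on the path, the transition state is late in both members. Where does the step end? The reaction energy in electronic energy between the separate, relaxed molecules of the two sides at ωB97M-V/def2-TZVP//B3LYP-D3(BJ)/def2-SVP in the gas phase for the trifluoromethoxy member, 0.9 kcal/mol, and that for the 3-furyl member, 1.1 kcal/mol, are about the same.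

What remains is the charge on the two atoms of the breaking O4-C5 bond. Take O4, the ring oxygen that ends up in carbon dioxide. The charge on O4 at the transition state of the trifluoromethoxy member, -0.47 e, is more positive than that at the transition state of the 3-furyl member, -0.50 e. Then C5, the carbon that becomes the middle of the allene. The charge on C5 at the transition state of the trifluoromethoxy member, 0.15 e, is more negative than that at the transition state of the 3-furyl member, 0.22 e. Does the charge on C5 go along with the barrier here?

In this pair the lower barrier in electronic energy above the reactant at its lowest located minimum at ωB97M-V/def2-TZVP//B3LYP-D3(BJ)/def2-SVP in the gas phase goes with the more positive charge on C5 at the transition state.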